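Take the reactant as drawn, `CO[CH:7](OC)[c:2]1[n:4][o:9][c:6](=O)[o:3]1`, and look at what sits on the reacting atoms. The molecule is a five-membered ring with one side chain. C7 is the side-chain carbon: it carries two methoxy groups and a hydrogen, and it is bonded to the ring atom C2. On either side of C2 you find N4 and O3. N4 is bonded onward to O9, O3 is bonded onward to C6, and C6 links O9 and O3 while holding a carbonyl oxygen outside the ring.

What has to happen to reach the products, `CO[CH:7]([N:4]=[C:2]=[O:3])OC` and `O=[C:6]=[O:9]`? C7-C2 breaks, N4-O9 breaks and C6-O3 breaks, while C7-N4 forms. So the side chain moves from C2 to N4, and C6 leaves with O9 and its carbonyl oxygen as carbon dioxide. C2-O3 rises to a double bond, and O9-C6 rises to a double bond. The two methoxy groups and the hydrogen on C7 simply travel with it. You can read all of that off the drawings.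

How would you reason from there, with no numbers in hand? The forecaster reasoned that the weak N4-O9 bond would be the natural place to start. It thought that stretching this bond would let O9 and C6 begin to separate as a carbon dioxide fragment. It argued that C7 would migrate only once N4 had lost its oxygen partner and become short of electrons. The forecaster concluded that C7-N4 would form after N4-O9 had broken. The forecaster pictured the ring opening first and the shift completing afterwards, with two stages through a single transition state. It reasoned that loss of carbon dioxide would make the step strongly exothermic. It concluded that the ring bonds would be stretched at the transition state and the contact at C7-N4 only partly developed. It expected that transition state to be central on the path. It argued that the two methoxy groups would make C7 a good migrating group. It guessed a figure for the barrier by analogy with ring fragmentations of this kind.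

Now let us put numbers on all this, and two conventions come with them. Throughout, energies are given in electronic energy at B3LYP-D3(BJ)/def2-SVP in the gas phase, unless something else is named, and a barrier is counted from the minimum at the reactant end of the path. In addition, by bond order is meant the Wiberg bond order in the IAO basis.

Let us walk along the path from the reactant end. Stop close to the highest point, where you have four bonds to check. They are the new bond C7-N4, the side-chain bond C7-C2, and the two ring bonds N4-O9 and C6-O3. Read each length with its bond order beside it. 25% into the stretch of the path in which the bonds change, the electronic energy at B3LYP-D3(BJ)/def2-SVP in the gas phase stands at 32.8 kcal/mol above the minimum at the reactant end of the path; C7-N4 is 2.38 Å long (bond order 0.06), C7-C2 is 1.68 Å long (0.69), N4-O9 is 1.93 Å long (0.38), C6-O3 is 1.96 Å long (0.30).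

Where exactly is the transition state? The transition state lies at 26% of the stretch of the path in which the bonds change. And how high is the pass you have to cross? The calculation gives a 32.8 kcal/mol barrier in electronic energy above the minimum at the reactant end of the path at B3LYP-D3(BJ)/def2-SVP in the gas phase. Beside it stands a 40.3 kcal/mol barrier in electronic energy above the minimum at the reactant end of the path at ωB97M-V/def2-TZVP//B3LYP-D3(BJ)/def2-SVP in the gas phase. The blind forecast of 33.0 kcal/mol for the barrier in electronic energy above the minimum at the reactant end of the path at B3LYP-D3(BJ)/def2-SVP in the gas phase came out 0.2 kcal/mol too high, which counts as a hit. What about the placing of the saddle point? The blind forecast that the transition state would be central holds: judged by how far the bond changes have come, the transition state is central.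

Now to the sequence: do the bonds change together or one after the other? Begin with the two ring bonds that break. C6-O3 is half changed at 16% of the stretch of the path in which the bonds change, and N4-O9 is half changed at 21% of that stretch. Along the path C6-O3 and N4-O9 change together. Then turn to the side chain and its two bonds. C7-C2 is half changed at 35% of the stretch of the path in which the bonds change, and C7-N4 is half changed at 82% of that stretch. Along the path C7-N4 lags behind C7-C2. For the two bonds at nitrogen, the blind forecast that N4-O9 would change before C7-N4 along the path holds: along the path N4-O9 changes before C7-N4. How many stages does that make? The forecast that the path would run in two stages does not hold: along the path the bonds change in one stage.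

To finish, go to the end of the stretch and look at the bond to nitrogen and the departing fragment once more. 99% into the stretch of the path in which the bonds change, the electronic energy at B3LYP-D3(BJ)/def2-SVP in the gas phase stands at 32.9 kcal/mol below the minimum at the reactant end of the path; C7-N4 is 1.57 Å long (bond order 0.78), C7-C2 is 2.17 Å long (0.06), N4-O9 is 3.24 Å long (0.00), C6-O3 is 2.48 Å long (0.02).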